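We begin with nothing on the board but the structures: `COC[N:4]=[N+:3]=[N-:7].COC[CH:1]=[C:2](C)C>>COC[N:4]1[N:3]=[N:7][C@H:1](COC)[C:2]1(C)C`. The forecaster reasoned that the azide should add across the carbon-carbon double bond and close the ring in a single transition state. The step drawn here, read from left to right, is a 1,3-dipolar cycloaddition of an azide to an alkene. Partner A is `COC[N:4]=[N+:3]=[N-:7]`, which bears N3, N4 and N7, and partner B is `COC[CH:1]=[C:2](C)C`, which bears C1 and C2. Reading the drawing, C1 carries a methoxymethyl group and one hydrogen, C2 carries two methyl groups, and N4 carries the other methoxymethyl group. The new bonds are N4-C2 and N7-C1, and the product ring has five atoms.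

The forecaster reasoned that the two methyl groups on C2 would let that carbon bear positive character best. C1 should then be the nucleophilic end of the alkene, and N7 should be the electrophilic end of the azide. The forecaster concluded that the pairing of C1 with N7 should be the dominant one. It expected N7-C1 to be the shorter of the two forming bonds at the transition state. The forecaster judged that a weaker electronic pairing should delay N4-C2. It reasoned that the two methyl groups at C2 should delay that bond as well.

For the barrier, the forecaster reasoned that the azide would have to bend and the alkene would have to lose its pi bond before the new bonds give much back. It thought that the ether groups on both partners would be too remote to help much. The forecaster pictured a ring only partly formed at the transition state and concluded that the transition state should be central.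

Now we turn to the calculation, and we take the geometry of the saddle point to begin with. The optimised structure has an N7-C1 distance of 2.11 Å at the transition state. The forecast of 2.05 Å for N7-C1 turned out 0.06 Å too short, which counts as a hit. Its partner across the ring comes in with an N4-C2 distance of 2.21 Å. The forecast of 2.40 Å for N4-C2 turned out 0.19 Å too long. We write beside these an N7-C1 distance of 1.49 Å at the product end of the path and an N4-C2 distance of 1.48 Å.

How far have the bonds come? The charges are IAO charges and the bond orders are of Wiberg's kind, in the IAO basis, at B3LYP-D3(BJ)/def2-SVP. The forming bonds show N7-C1 with a bond order of 0.37 at the transition state and N4-C2 with a bond order of 0.28. Within the azide and the alkene we read N4-N3 with a bond order of 1.42, C2-C1 with a bond order of 1.48 and N3-N7 with a bond order of 2.06. N7-C1 has covered 38% of the way to its product bond order, and N4-C2 has covered 30% of the way to its product bond order. The two forming bonds have made 34% of their change in bond order on average. The blind forecast that the transition state would be central does not hold: the transition state is early.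

Now the energies. Energies are given in electronic energy with zero-point energy at ωB97M-V/def2-TZVP//B3LYP-D3(BJ)/def2-SVP in the gas phase and a barrier is counted from the complex of the two partners, unless something else is named. The path as a whole comes to a reaction energy that comes to -23.5 kcal/mol between the minima at the two ends of the path, in electronic energy with zero-point energy at ωB97M-V/def2-TZVP//B3LYP-D3(BJ)/def2-SVP in the gas phase. On the orbital side, partner A has the HOMO of partner A at -7.3 eV at B3LYP-D3(BJ)/def2-SVP and the LUMO of partner A at -0.8 eV at B3LYP-D3(BJ)/def2-SVP. Partner B has the HOMO of partner B at -6.5 eV at B3LYP-D3(BJ)/def2-SVP and the LUMO of partner B at 0.2 eV at B3LYP-D3(BJ)/def2-SVP. The gap from the HOMO of partner A to the LUMO of partner B at B3LYP-D3(BJ)/def2-SVP, 7.6 eV, is larger than the gap from the HOMO of partner B to the LUMO of partner A at B3LYP-D3(BJ)/def2-SVP, 5.7 eV.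

What does the saddle point cost each molecule? Partner A asks for 22.1 kcal/mol of electronic energy to distort partner A into its transition-state shape at B3LYP-D3(BJ)/def2-SVP in the gas phase. Partner B asks for 8.9 kcal/mol of electronic energy to distort partner B into its transition-state shape at B3LYP-D3(BJ)/def2-SVP in the gas phase. Between them the calculation finds an electronic interaction energy of -18.1 kcal/mol between the two distorted partners at the transition state at B3LYP-D3(BJ)/def2-SVP in the gas phase. Next on the board goes a barrier of 13.0 kcal/mol above the separated molecules, in electronic energy at B3LYP-D3(BJ)/def2-SVP in the gas phase. The figure we came for is a barrier of 23.6 kcal/mol above the complex of the two partners, in electronic energy with zero-point energy at ωB97M-V/def2-TZVP//B3LYP-D3(BJ)/def2-SVP in the gas phase. The blind forecast of 21.0 kcal/mol for the barrier in electronic energy with zero-point energy above the complex of the two partners at ωB97M-V/def2-TZVP//B3LYP-D3(BJ)/def2-SVP in the gas phase turned out 2.6 kcal/mol too low.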